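`C[Si](C)(C)[N:5]=[N+:3]=[N-:7].COC(=O)OC[C:2]#[CH:9]>>COC(=O)OC[c:2]1[n:5]([Si](C)(C)C)[n:3][n:7][cH:9]1`

`C[Si](C)(C)[N:5]=[N+:3]=[N-:7].COCC[C:2]#[CH:9]>>COCC[c:2]1[n:5]([Si](C)(C)C)[n:3][n:7][cH:9]1`

One class holds both reactions shown: taken from left to right as drawn, either one is a 1,3-dipolar cycloaddition of an azide to an alkyne.

The single change between the two structures is one group on the alkyne partner: a methoxycarbonyloxy group in the methoxycarbonyloxy member, a methoxymethyl group in the methoxymethyl member. On the left-hand side of each reaction stand two separate molecules. One is trimethylsilyl azide, with the silicon atom on N5 of the chain N5, N3, N7. The other is a terminal alkyne, with C2 triple-bonded to C9 and the hydrogen on C9. On the right-hand side stands one molecule, a triazole: a five-membered ring of N5, N3, N7, C9 and C2, with the trimethylsilyl group on N5. The right-hand side has two bonds that the left-hand side has not, N5-C2 and N7-C9. They join the two ends of the azide to the two alkyne carbons. Every atom on the left stands on the right, and no link between labelled atoms is gone; the triple bond between C2 and C9 of the left-hand side is a ring bond on the right-hand side. In both members a methylene stands on C2, and the changed group stands on that methylene. The group is therefore on no atom whose bonds change and next to none: it is further off, two bonds from C2, on either side of the arrow.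

Lower means more negative or less positive, and a lower member is named only where the two differ by more than 1.0 kcal/mol; a reaction energy is, for both members, the difference between the separate, relaxed molecules of the two sides, left-hand side subtracted from right-hand side; structures are not part of the comparison: reactants and products are those optimised at B3LYP-D3(BJ)/def2-SVP for both levels; only the level changes; the reaction energies stay electronic and in the gas phase.

At B3LYP-D3(BJ)/def2-SVP the reaction energy of the methoxycarbonyloxy member is -72.2 kcal/mol and that of the methoxymethyl member -69.9 kcal/mol, so that the methoxycarbonyloxy member lies 2.3 kcal/mol lower.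

The reaction energies at B3LYP-D3(BJ)/def2-TZVP are -62.3 kcal/mol (the methoxycarbonyloxy member) and -59.7 kcal/mol (the methoxymethyl member); the two differ by 2.6 kcal/mol, with the methoxycarbonyloxy member the lower.

The difference, the methoxymethyl member's reaction energy less the methoxycarbonyloxy member's, is what a formal exchange would cost or give: the methoxymethyl member's reaction forwards together with the methoxycarbonyloxy member's backwards.

As the level changes, the methoxycarbonyloxy member's reaction energy shifts by +9.9 kcal/mol, the methoxymethyl member's by +10.2 kcal/mol; the difference was +2.3 kcal/mol and becomes +2.6 kcal/mol: a change of 0.3 kcal/mol.

In this class, where 697 pairs of 504 reactions are counted, one reaction energy shifts by 8.3 kcal/mol and a pair's difference by 0.5 kcal/mol (median sizes); in eight pairs out of ten the difference changes by 0.9 kcal/mol at most; ranking is possible at B3LYP-D3(BJ)/def2-SVP for 438 pairs: at B3LYP-D3(BJ)/def2-TZVP the ranking comes out the same in 390, opposite in none, too close to call in 48; the pairs counted for the class include this pair.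

Given a further pair from this class, take the difference as it stands at B3LYP-D3(BJ)/def2-SVP and use that value at B3LYP-D3(BJ)/def2-TZVP: eight pairs out of ten stay within 0.9 kcal/mol; the ranking is kept in 390 of 438 ranked pairs; single reaction energies are shifted at least twice as much, 8.3 kcal/mol against 0.5 kcal/mol in the median; whether either level is right in itself, these counts do not say.

For this pair the rule is off by 0.3 kcal/mol, a miss within the 0.9 kcal/mol that covers eight pairs in ten; at B3LYP-D3(BJ)/def2-SVP as at B3LYP-D3(BJ)/def2-TZVP, the lower reaction energy belongs to the methoxycarbonyloxy member.

How often such an estimate holds was counted on some computed cases of the class; for further cases it may hold less often.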